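In `CC(C)[C:1]#[N+:3][O-:9].C[N:4]=[CH2:8]>>CC(C)[C:1]1=[N:3][O:9][CH2:8][N:4]1C` two bonds have to be made, C1-N4 and O9-C8. As drawn, from left to right, this step is a 1,3-dipolar cycloaddition of a nitrile oxide to an imine. No drawn bond is broken outright. N4-C8 drops to a single bond, and C1-N3, triple on the left of the arrow, stands double on the right. In `CC(C)[C:1]#[N+:3][O-:9]` N3 carries a formal positive charge and O9 a formal negative one; in `CC(C)[C:1]1=[N:3][O:9][CH2:8][N:4]1C` both atoms are neutral. C1 keeps its isopropyl group and N4 its methyl group, and C1, N3, O9, C8 and N4 end up as a ring of five atoms.

At the saddle point these reacting atoms form a ring of five. That structure and the minima on both sides were optimised at B3LYP-D3(BJ)/def2-SVP, and every other level here is a single point on those geometries. How high is the barrier at the geometry's own level? What do the four other levels give, and how large is the gap from each of them to the first number?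

The level is B3LYP-D3(BJ)/def2-SVP in the gas phase, the energies are given in electronic energy and a barrier is counted from the separated molecules, unless something else is named. The climb to the saddle point comes out as a barrier of 6.5 kcal/mol at B3LYP-D3(BJ)/def2-SVP in the gas phase, in electronic energy, above the separated molecules. The first single point changes the basis set alone and returns a barrier of 9.3 kcal/mol at B3LYP-D3(BJ)/def2-TZVP//B3LYP-D3(BJ)/def2-SVP in the gas phase, in electronic energy, above the separated molecules. The next level in line gives a barrier of 10.1 kcal/mol at M06-2X/6-31G(d)//B3LYP-D3(BJ)/def2-SVP in the gas phase, in electronic energy, above the separated molecules. Its partner with the other basis set gives a barrier of 11.2 kcal/mol at M06-2X/6-311+G(d,p)//B3LYP-D3(BJ)/def2-SVP in the gas phase, in electronic energy, above the separated molecules. The last of the four yields a barrier of 9.8 kcal/mol at ωB97X-D/def2-SVP//B3LYP-D3(BJ)/def2-SVP in the gas phase, in electronic energy, above the separated molecules.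

Now the other end of the step, the ring `CC(C)C1=NOCN1C` set against its two components. The geometry's own level gives a -41.4 kcal/mol reaction energy at B3LYP-D3(BJ)/def2-SVP in the gas phase, in electronic energy, between the separate, relaxed molecules of the two sides. The change of basis set brings a -35.8 kcal/mol reaction energy at B3LYP-D3(BJ)/def2-TZVP//B3LYP-D3(BJ)/def2-SVP in the gas phase, in electronic energy, between the separate, relaxed molecules of the two sides. The third level in the sequence yields a -49.0 kcal/mol reaction energy at M06-2X/6-31G(d)//B3LYP-D3(BJ)/def2-SVP in the gas phase, in electronic energy, between the separate, relaxed molecules of the two sides. The fourth gives a -45.0 kcal/mol reaction energy at M06-2X/6-311+G(d,p)//B3LYP-D3(BJ)/def2-SVP in the gas phase, in electronic energy, between the separate, relaxed molecules of the two sides. The fifth comes to a -47.6 kcal/mol reaction energy at ωB97X-D/def2-SVP//B3LYP-D3(BJ)/def2-SVP in the gas phase, in electronic energy, between the separate, relaxed molecules of the two sides.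

That leaves the gaps in the barrier, level by level, in the sequence used above. For the change of basis set, set against B3LYP-D3(BJ)/def2-SVP, B3LYP-D3(BJ)/def2-TZVP//B3LYP-D3(BJ)/def2-SVP raises the barrier, counted from the separated molecules, by 2.8 kcal/mol; both barriers are in electronic energy in the gas phase. For the next single point, set against B3LYP-D3(BJ)/def2-SVP, M06-2X/6-31G(d)//B3LYP-D3(BJ)/def2-SVP raises the barrier, counted from the separated molecules, by 3.6 kcal/mol; both barriers are in electronic energy in the gas phase. For its partner, set against B3LYP-D3(BJ)/def2-SVP, M06-2X/6-311+G(d,p)//B3LYP-D3(BJ)/def2-SVP raises the barrier, counted from the separated molecules, by 4.7 kcal/mol; both barriers are in electronic energy in the gas phase. For the last of the four, set against B3LYP-D3(BJ)/def2-SVP, ωB97X-D/def2-SVP//B3LYP-D3(BJ)/def2-SVP raises the barrier, counted from the separated molecules, by 3.3 kcal/mol; both barriers are in electronic energy in the gas phase.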